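Take the step as drawn, `O=S(=O)(c1ccccc1)/[CH:8]=[CH:3]/[CH:9]=[CH2:1].FC[CH:7]=[O:5]>>O=S(=O)(c1ccccc1)[C@@H:8]1[CH:3]=[CH:9][CH2:1][O:5][C@H:7]1CF`, and look at the groups on the reacting atoms. C8 carries the sulfonyl group with its phenyl ring, and C1 is a plain methylene end. Between them lie C3 and C9, which bear hydrogen alone. In the aldehyde, C7 is the carbonyl carbon with a fluoromethyl group on it, and O5 is its oxygen.

As drawn, from left to right, this step is a hetero-Diels-Alder reaction of a diene with a heterodienophile.

Which bonds change? C8-C7 forms and C1-O5 forms, so two new bonds close a ring of six atoms. In the drawing, C3-C9 rises to a double bond, while C8-C3, C9-C1 and C7-O5 each drop to a single bond.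

What might you expect from these structures? The forecaster reasoned that the sulfonyl group would drain electron density from the diene, so the diene should be a poor donor. It reasoned that the aldehyde carbonyl would be a reluctant nucleophile toward the diene. The fluoromethyl group should help the carbonyl carbon take up its new bond, but both partners should still have to distort substantially with no acid on the oxygen. The forecaster concluded that this poor pairing should make for a high barrier.

And the energy of the whole step? The forecaster reasoned that trading two pi bonds for two sigma bonds should pay. The strong carbonyl pi bond and the lost conjugation of the sulfonyl group should give part of that back, and the new ring should be less stabilised than a carbocycle. The forecaster expected a downhill step all the same.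

Now for the numbers, and you need to know how to read them: unless the sentence names something else, read every energy as electronic energy at ωB97M-V/def2-TZVP on geometries from B3LYP-D3(BJ)/def2-SVP in the gas phase and every barrier as measured from the separated molecules.

How high is the climb? The calculation gives a 21.5 kcal/mol barrier in electronic energy above the separated molecules at ωB97M-V/def2-TZVP//B3LYP-D3(BJ)/def2-SVP in the gas phase. The blind forecast of 27.0 kcal/mol for the barrier in electronic energy above the separated molecules at ωB97M-V/def2-TZVP//B3LYP-D3(BJ)/def2-SVP in the gas phase was 5.5 kcal/mol too high.

From where do you count, though? You can start from the separated molecules or from the complex of the two partners. Starting from that complex, you get a 27.4 kcal/mol barrier in electronic energy above the complex of the two partners at ωB97M-V/def2-TZVP//B3LYP-D3(BJ)/def2-SVP in the gas phase.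

How far apart do the two zeros lie on the level of the geometries? Counted from the complex of the two partners the barrier in electronic energy at B3LYP-D3(BJ)/def2-SVP in the gas phase is 11.3 kcal/mol higher than counted from the separated molecules. One caution: in a basis of this size each partner borrows the other's basis functions once the two are close, which lowers the complex and the transition state by a few kcal/mol against the separated molecules (basis-set superposition).

Now keep the geometries and change only the level. On the geometries optimised at B3LYP-D3(BJ)/def2-SVP, the saddle point's and those of the minima on both sides, the barrier in electronic energy above the separated molecules in the gas phase comes to 12.1 kcal/mol at B3LYP-D3(BJ)/def2-SVP, 12.9 kcal/mol at B3LYP-D3(BJ)/6-31G(d), 15.9 kcal/mol at M06-2X/6-31G(d), 17.3 kcal/mol at PBE0-D3(BJ)/def2-TZVP and 21.5 kcal/mol at ωB97M-V/def2-TZVP.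

Take the shifts one at a time. From B3LYP-D3(BJ)/def2-SVP to B3LYP-D3(BJ)/6-31G(d)//B3LYP-D3(BJ)/def2-SVP the barrier, counted from the separated molecules, moves by 0.8 kcal/mol: the two values count as about the same; both barriers are in electronic energy in the gas phase. Next, from B3LYP-D3(BJ)/def2-SVP to M06-2X/6-31G(d)//B3LYP-D3(BJ)/def2-SVP the barrier, counted from the separated molecules, rises by 3.8 kcal/mol; both barriers are in electronic energy in the gas phase. Then, from B3LYP-D3(BJ)/def2-SVP to PBE0-D3(BJ)/def2-TZVP//B3LYP-D3(BJ)/def2-SVP the barrier, counted from the separated molecules, rises by 5.2 kcal/mol; both barriers are in electronic energy in the gas phase.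

Where does the step lead? The path shows a reaction energy that comes to -20.0 kcal/mol in electronic energy between the minima at the two ends of the path at B3LYP-D3(BJ)/def2-SVP in the gas phase. It also shows a reaction energy that comes to -22.0 kcal/mol in electronic energy between the minima at the two ends of the path at ωB97M-V/def2-TZVP//B3LYP-D3(BJ)/def2-SVP in the gas phase. The step has a reaction energy that comes to -30.5 kcal/mol in electronic energy between the separate, relaxed molecules of the two sides at ωB97M-V/def2-TZVP//B3LYP-D3(BJ)/def2-SVP in the gas phase. The blind forecast of -14.0 kcal/mol for the reaction energy in electronic energy between the separate, relaxed molecules of the two sides at ωB97M-V/def2-TZVP//B3LYP-D3(BJ)/def2-SVP in the gas phase was 16.5 kcal/mol too high.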